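We begin at the frontier orbitals, and for that we need both molecules on the board: partner A is `COc1ccc([N:1]=[N+:3]=[N-:5])cc1`, which bears N1, N3 and N5, and partner B is `[N:2]#[C:9]C(F)(F)F`, which bears N2 and C9. Partner A brings the HOMO of partner A at -5.8 eV at B3LYP-D3(BJ)/def2-SVP and the LUMO of partner A at -0.9 eV at B3LYP-D3(BJ)/def2-SVP. Partner B brings the HOMO of partner B at -10.7 eV at B3LYP-D3(BJ)/def2-SVP and the LUMO of partner B at -0.9 eV at B3LYP-D3(BJ)/def2-SVP. Which occupied orbital lies closer to which empty one? The gap from the HOMO of partner B to the LUMO of partner A at B3LYP-D3(BJ)/def2-SVP, 9.8 eV, is larger than the gap from the HOMO of partner A to the LUMO of partner B at B3LYP-D3(BJ)/def2-SVP, 4.9 eV.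

Now we write out the step as drawn: `COc1ccc([N:1]=[N+:3]=[N-:5])cc1.FC(F)(F)[C:9]#[N:2]>>COc1ccc(-[n:1]2[n:3][n:5][n:2][c:9]2C(F)(F)F)cc1`. As drawn, from left to right, this step is a 1,3-dipolar cycloaddition of an organic azide to a nitrile. Reading the labels, N1 bears the methoxyphenyl ring, N5 is the terminal nitrogen of the azide, and C9 bears the trifluoromethyl group. Two bonds form: N1-C9 and N5-N2. The drawn product holds a five-membered ring of four nitrogens and one carbon. Two questions stand open on the board: what does the saddle point look like, and how high does it lie?

How long are the two new bonds there? The optimised structure has lengths of 1.90 Å for N1-C9 and 2.15 Å for N5-N2 at the transition state. We need a measure of progress too: by bond order is meant the Wiberg bond order in the IAO basis, by charge the IAO charge, at B3LYP-D3(BJ)/def2-SVP. How far has each new bond come? In the calculation, N1-C9 has made 33% of its change in bond order at the transition state, and N5-N2 has made 25% of its change in bond order. Where on the way from reactants to product does this place the saddle point? The saddle point is early. How many stages does the path have? The path runs in one stage. Which way has charge moved at this point? Partner A has given up 0.15 e of charge at the transition state, and partner B has taken up 0.15 e of charge at the transition state.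

Now we turn to the energies, where unless something else is named, an energy here is a free energy (low modes after Grimme, 1 M) at ωB97M-V/def2-TZVP on geometries from B3LYP-D3(BJ)/def2-SVP in the gas phase, and a barrier is counted from the complex of the two partners. What does it cost to bend each partner into shape? The electronic distortion energy of partner A at B3LYP-D3(BJ)/def2-SVP in the gas phase, 21.7 kcal/mol, is larger than that of partner B, 10.6 kcal/mol. Set against that cost, we have an electronic interaction energy of -18.1 kcal/mol between the two distorted partners at the transition state at B3LYP-D3(BJ)/def2-SVP in the gas phase. How high is the climb from the complex? It comes out as a 25.0 kcal/mol barrier in free energy (low modes after Grimme, 1 M) above the complex of the two partners at ωB97M-V/def2-TZVP//B3LYP-D3(BJ)/def2-SVP in the gas phase. And where does the step end? The calculation places the end of the step at a -27.7 kcal/mol reaction energy in free energy (low modes after Grimme, 1 M) between the minima at the two ends of the path at ωB97M-V/def2-TZVP//B3LYP-D3(BJ)/def2-SVP in the gas phase.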